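`CC(=O)O/[CH:6]=[CH:4]/[CH:7]=[CH2:3].C[C:2](c1ccccc1)=[S:8]>>CC(=O)O[C@H:6]1[CH:4]=[CH:7][CH2:3][C@:2](C)(c2ccccc2)[S:8]1`

`CO/[CH:6]=[CH:4]/[CH:7]=[CH2:3].C[C:2](c1ccccc1)=[S:8]>>CO[C@H:6]1[CH:4]=[CH:7][CH2:3][C@:2](C)(c2ccccc2)[S:8]1`

Each of the two reactions drawn here, read from left to right, is a hetero-Diels-Alder reaction of a diene with a thiocarbonyl compound.

Both reactions share one partner, a thioketone in which C2 carries a methyl group and a phenyl ring and is double-bonded to S8. The acetoxy member and the methoxy member also share a chain of four carbon atoms, running C6, C4, C7, C3, with C4-C6 and C3-C7 as its double bonds, C7-C4 as the single bond between them, and C3 as a methylene end. Two bonds form in each reaction: C3-C2 joins the methylene end to the thiocarbonyl carbon, and C6-S8 joins the opposite end of the diene to sulfur. No bond is lost outright. C2-S8 drops to a single bond, as do C4-C6 and C3-C7, and C7-C4 rises to a double bond. The one group that is changed stands on C6: the acetoxy member has an acetoxy group there, the methoxy member a methoxy group. Each is bound through an oxygen atom, so the changed group sits directly on an atom that gains a bond. Each product is a six-membered ring of S8, C2, C3, C7, C4 and C6. In that ring, C2 keeps its methyl group and phenyl ring, and C6 keeps its acetoxy or methoxy group.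

One set of geometries, from the gas phase, serves both media; two barriers that lie 1.0 kcal/mol or less apart count as too close to call; for either member a barrier is the height above the separated molecules; the numbers compared are electronic energies at B3LYP-D3(BJ)/def2-SVP.

In the gas phase, the acetoxy member has a barrier of 6.3 kcal/mol and the methoxy member one of 6.0 kcal/mol; the gap, 0.3 kcal/mol, is too close to call.

In a conductor-like polarizable continuum model of acetonitrile one finds a barrier of 7.4 kcal/mol for the acetoxy member and of 6.1 kcal/mol for the methoxy member; between the two lies a gap of 1.3 kcal/mol, the methoxy member being the lower.

From the gas phase to the conductor-like model of acetonitrile the acetoxy member's barrier moves by +1.1 kcal/mol and the methoxy member's by +0.1 kcal/mol; the methoxy member's barrier less the acetoxy member's makes a gap of -0.3 kcal/mol before the change and of -1.3 kcal/mol after, a move of 1.0 kcal/mol.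

Among 80 counted pairs that 107 reactions of the class form, a gap moves by 0.4 kcal/mol in the median where a barrier moves by 0.8 kcal/mol (sizes alone), and by 0.7 kcal/mol or less in eight pairs of ten; where the gap is called in the gas phase, in 57 pairs, the order holds in the conductor-like model of acetonitrile in 55, turns in none and is too close to call in 2; the class's count takes in this pair too.

For a further pair of this class, the gap in the gas phase carries over to the conductor-like model of acetonitrile as it is, within 0.7 kcal/mol in eight cases of ten; the barriers themselves move at least twice as far: 0.8 kcal/mol in the median against 0.4 kcal/mol; none of these numbers says how accurate the continuum model is.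

Worked on this pair: a move of 1.0 kcal/mol, beyond the allowance of 0.7 kcal/mol; too close to call in the gas phase, the pair's order is called in the conductor-like model of acetonitrile: the methoxy member has the lower barrier.

How often such an estimate holds was counted on some computed cases of the class; for further cases it may hold less often.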